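`CN(C)C(=O)[C:2]1=[N:3][C@H:5](C)[CH2:6]1>>CN(C)C(=O)[C:2](=[CH2:6])/[N:3]=[CH:5]\C`

`C[C@@H:5]1[CH2:6][C:2](c2c(F)c(F)c(F)c(F)c2F)=[N:3]1>>C/[CH:5]=[N:3]\[C:2](c1c(F)c(F)c(F)c(F)c1F)=[CH2:6]`

The pair shown is made of two reactions of a single class: each time, from left to right as drawn, a four-electron ring opening of a 1-azetine.

The dimethylcarbamoyl member and the pentafluorophenyl member differ in one group, the group on C2: a dimethylcarbamoyl group in the one and a pentafluorophenyl group in the other. The left-hand side of each reaction is a four-membered ring of three carbons and one nitrogen. Going round this ring, C2 is double-bonded to N3, N3 is bonded to C5, C5 to C6, and C6 back to C2; C5 carries a methyl group. The right-hand side of each reaction is an open chain that runs C6, C2, N3, C5, with two double bonds joined through one single bond. The C6-C5 bond breaks, and with it the ring is gone. C6-C2 rises to a double bond, N3-C5 rises to a double bond, and C2-N3 drops to a single bond. The C6-C5 bond has neither end on C2: C6 is next to C2, and C5 is bonded to N3. On the left-hand side the changed group stands on the ring carbon C2, which carries the double bond to N3. On the right-hand side it stands on C2 as the carbon that carries the double bond to C6 and the single bond to N3, so on both sides the group sits directly on an atom whose bonds change.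

Structures are not part of the comparison: reactants and products are the gas-phase ones in both media; one definition serves both members: right-hand side less left-hand side, taken between the reactant and the product, each at its lowest located minimum; the four reaction energies are electronic energies, computed at B3LYP-D3(BJ)/def2-SVP; lower means further towards the negative; at 1.0 kcal/mol or less apart, two reaction energies are too close to call. In the gas phase, -3.5 kcal/mol is computed as the reaction energy of the dimethylcarbamoyl member, -3.4 kcal/mol as that of the pentafluorophenyl member; the two differ by 0.1 kcal/mol: too close to call. For the reaction energy in a conductor-like polarizable continuum model of acetonitrile the calculation returns -3.9 kcal/mol for the dimethylcarbamoyl member and -2.6 kcal/mol for the pentafluorophenyl member, so that the dimethylcarbamoyl member lies 1.3 kcal/mol lower. The difference, the pentafluorophenyl member's reaction energy less the dimethylcarbamoyl member's, is itself a reaction energy: that of a formal exchange, the pentafluorophenyl member's reaction run forwards and the dimethylcarbamoyl member's run backwards. As the medium changes, the dimethylcarbamoyl member's reaction energy shifts by -0.4 kcal/mol, the pentafluorophenyl member's by +0.8 kcal/mol; with its sign, the difference is +0.1 kcal/mol before and +1.3 kcal/mol after the change, 1.2 kcal/mol apart. For 313 counted pairs from 264 reactions of the class, a reaction energy shifts by 0.9 kcal/mol in the median, a difference by 0.4 kcal/mol (sizes only); eight in ten differences change by 0.8 kcal/mol at most; 232 pairs can be ranked in the gas phase, and in the conductor-like model of acetonitrile the ranking is unchanged in 218, reversed in none and lost, as too close, in 14; this pair is one of the pairs counted for the class. In the case of one more pair from this class, estimate the difference in the conductor-like model of acetonitrile by the one in the gas phase; eight times out of ten the two lie within 0.8 kcal/mol; in 218 of the 232 ranked pairs the lower member stays the same; single reaction energies are shifted at least twice as much, 0.9 kcal/mol against 0.4 kcal/mol in the median; whether the continuum model is right in itself, these counts do not say. For this pair the rule is off by 1.2 kcal/mol, a miss outside the 0.8 kcal/mol that covers eight pairs in ten; and a ranking is possible in the conductor-like model of acetonitrile (the dimethylcarbamoyl member lower) but not in the gas phase.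

How often such an estimate holds was counted on some computed cases of the class; for further cases it may hold less often.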